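What can anyone know here before any calculation? The forecaster saw the structures, the bonds that change, the level and the medium; it saw no number. The reaction as drawn is `O=[N+](c1ccc(cc1)O[C@H]1[C@H](O)[C@H]([C@H](O1)[C@@H](O)[C@@]([NH+:5]1CCCC1)([O-:1])OC)O)[O-].c1c[c:7]([nH:6]cc1)=[O:8]>>[OH:1][C@@]([N:5]1CCCC1)(OC)[C@H](O)[C@H]1O[C@H]([C@H](O)[C@H]1O)Oc1ccc([N+]([O-])=O)cc1.[n:6]1cccc[c:7]1[OH:8]`. What happens here is a proton relay via 2-pyridone which converts a zwitterionic tetrahedral adduct into the neutral one.

The drawing settles some matters. O1 and N5 sit on one carbon: O1 carries a negative charge, and N5 carries H5 and a positive charge. In the pyridone, N6 carries H6, and C7 is double-bonded to O8. Between the two sides O1-H6 and H5-O8 form, while N5-H5 and N6-H6 break. The drawing leaves open how high the barrier stands and how long these bonds are at the saddle point.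

The forecaster reasoned that in the gas phase the charge-separated reactant would lie very high in energy. It expected neutralising that charge to be strongly downhill despite a price paid for the hydroxy tautomer. The forecaster judged that this driving force and the short, strong contacts for each proton should hold the barrier down. It reasoned that the naked alkoxide was the strongest base present and that the nitrogen-hydrogen bond of the pyridone was fairly acidic. It expected H6 to go first and to sit close to the midpoint between N6 and O1. The forecaster thought that a strong contact would stretch N6-H6 beyond its normal length. H6 should remain a little nearer N6, and the forecaster pictured a compact, nearly shared proton.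

How high, then, is the barrier? Energies and coordinates were taken from the neural network potential OrbMol v2. Numbers mean gas-phase electronic energy, measured from the reactant-side minimum; at the reactant end the molecules lie together as one complex. The computation yields a barrier of 4.4 kcal/mol. The blind forecast of 3.0 kcal/mol for the barrier proved 1.4 kcal/mol too low. One conformer and arrangement of the partners was followed, and a lower one may exist.

How do the two sides compare in energy? Here this step has a reaction energy of -0.6 kcal/mol between the two end minima, where the products remain together as one complex. At this level, and between these minima, the step is less downhill than the forecaster expected.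

Next come the bonds. The bond orders are Wiberg's, computed with GFN2-xTB.

Where does H5 stand at the saddle point? Its bond to N5 shows an N5-H5 bond order of 0.69 at the transition state, and its bond to O8 shows an H5-O8 bond order of 0.20. The reactant has an N5-H5 separation of 1.04 Å at the reactant end, and the saddle point has N5-H5 of length 1.10 Å in the transition state. On the side of O8, the saddle point has H5-O8 at 1.47 Å in the transition state, and the product has H5-O8 of length 1.00 Å at the path's product end. In the carbonyl group of the pyridone, the saddle point has an O8-C7 bond order of 1.37 at the saddle.

That leaves H6. On the side of N6 the saddle point shows an N6-H6 bond order of 0.36. The reactant has N6-H6 measuring 1.05 Å in the path's first minimum, and the saddle point has N6-H6 measuring 1.35 Å at the saddle point. The guess of 1.22 Å for N6-H6 ended up 0.13 Å too short.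

And on the side of O1? There the saddle point shows an O1-H6 bond order of 0.51. The product has O1-H6 measuring 0.99 Å at the path's product end, and the saddle point has O1-H6 at 1.15 Å at the saddle point. The guess of 1.30 Å for O1-H6 turned out 0.15 Å too long. The potential was trained to match ωB97M-V in def2-TZVPD. A correction fitted to DFT on steps of this kind lowered the energy of the saddle point by three tenths of a kcal/mol. Zero-point energy is left out of the electronic energies, while a hydrogen moves in this step. Not drawn is a hydrogen bond at the start, from a hydroxyl hydrogen of the substrate to O1.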